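Which bonds change in `C[c:4]1[n:7][cH:10][cH:1][n:3][n:6]1.C[C:5](C(F)(F)F)=[CH2:8]>>C[C@:4]12[N:7]=[CH:10][C@H:1]([N:3]=[N:6]1)[CH2:8][C@@:5]2(C)C(F)(F)F`, and how high is the barrier?

Two bonds form, C4-C5 and C1-C8, and the list of bonds that break is empty. Everything else on the list is a change of bond order, so let us walk round the structures. The reactant `C[c:4]1[n:7][cH:10][cH:1][n:3][n:6]1` is a ring of six atoms, running C4, N7, C10, C1, N3, N6 and back to C4. C4 carries a methyl group, C1 and C10 each carry one hydrogen, and N7, N3 and N6 carry no substituent. The other reactant, `[CH2:8]=[C:5](C)C(F)(F)F`, is an alkene: C8 is its methylene end, and C5 bears a methyl group and the trifluoromethyl group. The new bonds join the ends of the alkene to the two ring carbons that stand opposite each other: C5 goes to C4, and C8 goes to C1.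

Now count what that does to the ring. C4 ends up with four single bonds, to its methyl group, N7, N6 and C5. C1 also ends up with four, to its hydrogen, C10, N3 and C8. C4-N6 and C4-N7 drop to single bonds, and so do N3-C1 and C10-C1. N6-N3 rises to a double bond, N7-C10 rises to a double bond, and C5-C8 drops to a single bond. The result is `C[C@@:4]12[N:7]=[CH:10][C@@H:1]([CH2:8][C@@:5]1(C)C(F)(F)F)[N:3]=[N:6]2`, in which C4 and C1 are linked by three bridges of two atoms each: N6 and N3, N7 and C10, C5 and C8. All of these changes belong to the same step. What that step costs is a question for the calculation.

Energies are electronic, at B3LYP-D3(BJ)/def2-SVP; the barrier is counted from the complex of the two partners; each number in a solvent rests on single points at the gas-phase geometries and is set against the gas phase; 0.5 kcal/mol or less counts as about the same.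

For this step, the calculation finds a barrier of 26.5 kcal/mol in the gas phase.

The product has a ring of six atoms running through C4, C5, C8, C1, N3 and N6.

The conductor-like model lowers the barrier by 0.3 kcal/mol in acetonitrile and lowers it by 0.1 kcal/mol in toluene: both count as about the same as in the gas phase.

A second ring of six atoms in the product runs through C4, C5, C8, C1, C10 and N7.

SMD leaves the barrier unchanged to the tenth of a kcal/mol in acetonitrile and raises it by 0.6 kcal/mol in toluene: the first counts as about the same as in the gas phase.

Between the conductor-like model and SMD the barrier differs most for toluene: by 0.7 kcal/mol, SMD's being the higher.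

Charges are IAO charges.

The labelled atoms are the ring atoms C4, N7, C10, C1, N3 and N6 of `C[c:4]1[n:7][cH:10][cH:1][n:3][n:6]1` and the alkene carbons C5 and C8 of `[CH2:8]=[C:5](C)C(F)(F)F`; at them C4-C5 and C1-C8 form, N6-N3 and N7-C10 rise to double bonds, and C4-N6, C4-N7, N3-C1, C10-C1 and C5-C8 drop to single bonds.

The labelled atoms bear about as much charge, whatever its sign, at the transition state as at the reactant end of the path.

In every 100 steps computed alike whose labelled atoms bear about as much charge, signs aside, at the transition state, acetonitrile in the conductor-like model lowers the barrier in 51, raises it in 16 and leaves it about the same in 33: this step belongs to the 33 with about the same barrier; in SMD acetonitrile leaves this step's barrier about the same.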